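`O=C[C:7]1=[CH:1][C@H:5](c2ccccc2)[N:6]=[N:8][CH2:2]1>>O=C[C:7](/[CH:1]=[CH:5]\c1ccccc1)=[CH2:2].[N:6]#[N:8]`

`Br[C:7]1=[CH:1][C@@H:5](c2ccccc2)[N:6]=[N:8][CH2:2]1>>Br[C:7](/[CH:1]=[CH:5]\c1ccccc1)=[CH2:2].[N:6]#[N:8]`

As drawn, from left to right, either reaction is a retro-Diels-Alder loss of dinitrogen from a 3,6-dihydropyridazine to a diene.

In the formyl member and the bromo member alike, the reactant is a six-membered ring of four carbon atoms and two nitrogen atoms, with a phenyl group on one ring carbon. Around the ring, C7 is double-bonded to C1, C1 is joined to C5, which bears the phenyl group and one hydrogen, C5 is joined to N6, N6 is double-bonded to N8, N8 is joined to the methylene carbon C2, and C2 is joined to C7. In both members, C5-N6 breaks and C2-N8 breaks. C1-C7 drops to a single bond, C5-C1 rises to a double bond, C7-C2 rises to a double bond, and N6-N8 rises to a triple bond. The one changed group stands on C7: a formyl group in the formyl member, a bromine atom in the bromo member. C7 belongs to neither breaking bond; it is the direct neighbour of C2 and lies two bonds from C5 through C1. The products of each member are dinitrogen, made up of N6 and N8, and an open-chain diene with C2 as its methylene end.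

The zero of both barriers is the reactant at its lowest located minimum; both kinds of energy rest on the geometries computed at B3LYP-D3(BJ)/def2-SVP, and the harmonic frequencies are computed there too; all barriers here come from one level, B3LYP-D3(BJ)/def2-SVP, in the gas phase; no lower barrier is named where the two lie within 1.0 kcal/mol; for the free energies every molecule counts as an ideal gas at 1 atm and 298.15 K.

The formyl member comes to a barrier of 7.0 kcal/mol in electronic energy, the bromo member to one of 9.5 kcal/mol; the gap is 2.5 kcal/mol, and the lower barrier is the formyl member's.

The formyl member's barrier stands at 5.9 kcal/mol and the bromo member's at 7.9 kcal/mol in free energy, a gap of 2.0 kcal/mol with the formyl member as the lower.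

The barriers move by -1.1 kcal/mol for the formyl member and by -1.6 kcal/mol for the bromo member between electronic energy and free energy: the gap (the bromo member's barrier less the formyl member's) goes from +2.5 kcal/mol to +2.0 kcal/mol and so moves by 0.5 kcal/mol.

Over 315 counted pairs, made of 253 reactions of this class, by size, the median move is 1.8 kcal/mol for a barrier and 0.4 kcal/mol for a gap, and eight gaps of ten move by 0.7 kcal/mol or less; the order that is called in electronic energy, in 144 pairs, stands in free energy in 120, is turned round in none and is too close to call in 24; this pair is one of those counted.

Where a further pair of the class comes in, take the gap in electronic energy as the estimate of the gap in free energy, usually to within 0.7 kcal/mol; a single barrier is another matter: its median move, 1.8 kcal/mol, is at least twice the gap's, 0.4 kcal/mol; the 0.7 kcal/mol comes from the spread of the gaps' moves and says nothing of the error of the harmonic treatment.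

This pair's own move of the gap, 0.5 kcal/mol, lies within the 0.7 kcal/mol that covers eight cases of ten; the order of the two holds, with the formyl member the lower in electronic energy as in free energy.

How often such an estimate holds was counted on some computed cases of the class; for further cases it may hold less often.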